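Which bonds have to be made and broken in `C=C(C)[C:2]1=[CH:1][C:3](C)(C)[C:7]1=O>>C=C(C)[C:2](=[C:7]=O)[CH:1]=[C:3](C)C`? C3-C7 breaks, and C3-C1, C2-C1 and C7-C2 change their order. Steps of two public data sets, computed anew, with the same pattern of forming, breaking and order-changing bonds between the same elements make up its class.

What is the reactant? You are looking at a cyclobutenone, a neutral molecule with a ring of four carbons. Walk round that ring with me: C2 is double-bonded to C1, C1 is singly bonded to C3, C3 is singly bonded to C7, and C7 is singly bonded back to C2. What sits on these atoms? C1 carries one hydrogen. C3 carries two methyl groups, and with C1 and C7 as its ring neighbours it has four carbons attached and no hydrogen. C7 is the carbonyl carbon, double-bonded to its oxygen. C2 carries an isopropenyl group, and the double bond of that group stands outside the ring and is absent from the list of changing bonds.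

Now take the changes one by one. C3-C7, the ring bond between the carbonyl carbon and the carbon with the two methyl groups, breaks, and the ring opens. C2-C1 drops to a single bond. C3-C1 rises to a double bond. C7-C2 rises to a double bond. Where do these changes take place? All of them lie among C1, C2, C3 and C7, and at the saddle point these reacting atoms form a ring of four atoms.

And what do you get? You get an open-chain vinylketene, an isomer of the reactant, with C7 now a ketene carbon bearing its oxygen and C2, and C3 now the end of a new alkene bearing its two methyl groups.

Counted from the minimum at the reactant end of the path: electronic energies, gas phase, geometries from B3LYP-D3(BJ)/def2-SVP throughout. Between M06-2X/def2-TZVP and ωB97M-V/def2-TZVP this step's barrier moves by +1.4 kcal/mol: from 28.4 kcal/mol to 29.8 kcal/mol. In its class, 40 steps computed alike, the same change comes to +0.7 kcal/mol in the median and to between 0.0 kcal/mol and +1.0 kcal/mol in eight of ten: this step lies over the upper end of that span. In eight of ten or more of these steps the class's median, added to the barrier at M06-2X/def2-TZVP, gave the barrier at ωB97M-V/def2-TZVP to within 0.7 kcal/mol: on a next step of the class computed alike allow for that much. This step's own sum, 29.1 kcal/mol, misses its barrier at ωB97M-V/def2-TZVP by 0.7 kcal/mol: within the allowance; that allowance is the span's longer side: a step can lie beyond the nearer end of the span and within the allowance; without the median added the miss is 1.4 kcal/mol; this step is one of the 40 steps counted.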